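Question: what number is "the barrier" of the step below, and how does that number move with the kind of energy, the level of theory and the medium?

In `CS[C:9](=[S:3])[O:7][C@@H:8](C(F)(F)F)[CH2:4]C=O>>CS[C:9]([SH:3])=[O:7].O=C/[CH:4]=[CH:8]/C(F)(F)F`, H4-S3 forms, H4-C4 breaks and C8-O7 breaks. The step drawn here, read from left to right, is a Chugaev elimination. C9 carries the methylthio group, S3 and O7; C8 carries the trifluoromethyl group and O7; C4 carries H4 and the aldehyde group. Along the path O7-C9 rises to a double bond, C9-S3 drops to a single bond and C4-C8 rises to a double bond. The reacting atoms H4, S3, C9, O7, C8 and C4 form a ring of six atoms at the transition state. How high does that saddle point stand above the reactant? How far does the number move from one kind of energy to the next, from one level to another, and from one medium to another?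

Unless something else is named, barriers are counted from the reactant at its lowest located minimum and given in electronic energy, in the gas phase, at ωB97M-V/def2-TZVP//B3LYP-D3(BJ)/def2-SVP. On that footing, the calculation finds a barrier that comes to 41.7 kcal/mol in electronic energy above the reactant at its lowest located minimum at ωB97M-V/def2-TZVP//B3LYP-D3(BJ)/def2-SVP in the gas phase.

Zero-point energy comes in next, and the step has a barrier that comes to 36.7 kcal/mol in electronic energy with zero-point energy above the reactant at its lowest located minimum at ωB97M-V/def2-TZVP//B3LYP-D3(BJ)/def2-SVP in the gas phase. With enthalpy, the same saddle point stands at a barrier that comes to 36.8 kcal/mol in enthalpy above the reactant at its lowest located minimum at ωB97M-V/def2-TZVP//B3LYP-D3(BJ)/def2-SVP in the gas phase. Free energy is the next kind, where the step has a barrier that comes to 36.5 kcal/mol in free energy (harmonic, 1 atm) above the reactant at its lowest located minimum at ωB97M-V/def2-TZVP//B3LYP-D3(BJ)/def2-SVP in the gas phase. A different treatment of the low modes gives a barrier that comes to 36.6 kcal/mol in free energy (low modes after Grimme, 1 atm) above the reactant at its lowest located minimum at ωB97M-V/def2-TZVP//B3LYP-D3(BJ)/def2-SVP in the gas phase. The standard state of a free energy names the pressure or concentration at which each species is counted, and for a dissolved species that is a fixed concentration. With the other standard state, the harmonic treatment gives a barrier that comes to 36.5 kcal/mol in free energy (harmonic, 1 M) above the reactant at its lowest located minimum at ωB97M-V/def2-TZVP//B3LYP-D3(BJ)/def2-SVP in the gas phase, and the low-mode treatment gives a barrier that comes to 36.6 kcal/mol in free energy (low modes after Grimme, 1 M) above the reactant at its lowest located minimum at ωB97M-V/def2-TZVP//B3LYP-D3(BJ)/def2-SVP in the gas phase. As a shift, at B3LYP-D3(BJ)/def2-SVP in the gas phase, free energy (harmonic, 1 M) in place of electronic energy lowers the barrier, counted from the reactant at its lowest located minimum, by 5.2 kcal/mol.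

What do other levels make of the same geometries? Keeping the structures of the saddle point and of the minima on both sides as B3LYP-D3(BJ)/def2-SVP gave them, the barrier in electronic energy above the reactant at its lowest located minimum in the gas phase is 36.4 kcal/mol at B3LYP-D3(BJ)/def2-SVP, 36.7 kcal/mol at B3LYP/6-31G(d), 34.2 kcal/mol at B3LYP-D3(BJ)/def2-TZVP, 44.9 kcal/mol at M06-2X/6-31G(d) and 41.7 kcal/mol at ωB97M-V/def2-TZVP. Each of these levels also stands against the level of the geometries. With B3LYP-D3(BJ)/def2-SVP as the reference, B3LYP/6-31G(d)//B3LYP-D3(BJ)/def2-SVP moves the barrier, counted from the reactant at its lowest located minimum, by no more than 0.3 kcal/mol, in electronic energy in the gas phase: the two values count as about the same. Then, with B3LYP-D3(BJ)/def2-SVP as the reference, B3LYP-D3(BJ)/def2-TZVP//B3LYP-D3(BJ)/def2-SVP gives a barrier, counted from the reactant at its lowest located minimum, that is 2.2 kcal/mol lower, in electronic energy in the gas phase. Then, with B3LYP-D3(BJ)/def2-SVP as the reference, M06-2X/6-31G(d)//B3LYP-D3(BJ)/def2-SVP gives a barrier, counted from the reactant at its lowest located minimum, that is 8.5 kcal/mol higher, in electronic energy in the gas phase.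

What does a continuum medium do to the barrier? The barrier, counted from the reactant at its lowest located minimum, moves by 0.5 kcal/mol on the way from the gas phase into a conductor-like polarizable continuum model of toluene, at B3LYP-D3(BJ)/def2-SVP, in electronic energy: the two values count as about the same, and the barrier, counted from the reactant at its lowest located minimum, moves by 0.6 kcal/mol on the way from the gas phase into the SMD (solvation model based on density) continuum model of toluene, at B3LYP-D3(BJ)/def2-SVP, in electronic energy: the two values count as about the same. For the other solvent, the barrier, counted from the reactant at its lowest located minimum, moves by 0.8 kcal/mol on the way from the gas phase into a conductor-like polarizable continuum model of acetonitrile, at B3LYP-D3(BJ)/def2-SVP, in electronic energy: the two values count as about the same, and the barrier, counted from the reactant at its lowest located minimum, moves by 0.9 kcal/mol on the way from the gas phase into the SMD (solvation model based on density) continuum model of acetonitrile, at B3LYP-D3(BJ)/def2-SVP, in electronic energy: the two values count as about the same.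

Where does the step lead? Its products are `CSC(=O)S` and `O=C/C=C/C(F)(F)F`. The path has a reaction energy of 1.2 kcal/mol in electronic energy between the minima at the two ends of the path at B3LYP-D3(BJ)/def2-SVP in the gas phase. It also has a reaction energy of 4.0 kcal/mol in electronic energy between the minima at the two ends of the path at ωB97M-V/def2-TZVP//B3LYP-D3(BJ)/def2-SVP in the gas phase.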